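Exam question: which bonds change in the step `[H]/N=[CH:6]\[O:9][NH:4]O>>[H]/N=[CH:6]\[N@@H+:4](O)[O-:9]`, and what does its barrier say for a further step of the same class?

The bonds change in a ring of three reacting atoms at the saddle point: C6, O9 and N4. The steps of one class all share one pattern of changing bonds between the same elements; in this step a carbon-nitrogen bond forms and a carbon-oxygen bond breaks; the members are steps that start from one molecule, taken from two public data sets and computed anew. The sorting looks at the changing bonds and at which of them share an atom, at nothing beyond in the molecule; the members hold up to 10 non-hydrogen atoms.

The reactant is one open chain of five non-hydrogen atoms with no formal charges. C6 carries one hydrogen, a double bond to an unlabelled nitrogen that bears its own hydrogen, and a single bond to O9. O9 joins C6 to N4, which carries one hydrogen and a hydroxyl group. In the one step the new bond N4-C6 forms and C6-O9 breaks. The product branches at N4, which now has four single bonds, to C6, O9, the hydroxyl oxygen and its hydrogen, and bears a formal positive charge. O9 is now terminal, bonded to N4 alone, and bears a formal negative charge. The two charges stand on neighbouring atoms, and the molecule as a whole is neutral.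

In this class one molecule passes through the saddle point; level, geometries and harmonic frequencies: B3LYP-D3(BJ)/def2-SVP, gas phase; both barriers count from the minimum at the reactant end of the path. Zero-point energy is what a molecule's vibrations keep at absolute zero; a barrier takes in its change from starting point to saddle point. This step has an electronic barrier of 49.0 kcal/mol; with zero-point energy it stands at 47.3 kcal/mol: a correction of -1.7 kcal/mol. 111 of this class's steps give a median correction of -1.9 kcal/mol; their middle four fifths span -2.2 kcal/mol to -1.4 kcal/mol; the step told here lies inside that range. The rule to carry over: electronic barrier less 1.9 kcal/mol gives the barrier with zero-point energy, within 0.5 kcal/mol for at least four in five counted steps. For this step the median correction gives 47.1 kcal/mol, the computed barrier 47.3 kcal/mol: a gap of 0.2 kcal/mol, inside the margin.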